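The question: in the step `C1CC1[N+:5](=[CH2:9])[O-:6].C1[CH:3]=[CH:1]1>>C1CC1[N:5]1[CH2:9][C@H:3]2C[C@H:1]2[O:6]1`, which bonds have to be made, what sits at the reacting atoms, and how high does the barrier stand?

The two bonds to be made are C9-C3 and O6-C1; C9-N5 drops to a single bond, and C3-C1 drops to a single bond. As drawn, from left to right, this step is a 1,3-dipolar cycloaddition of a nitrone to an alkene.

The nitrone `C1CC1[N+:5](=[CH2:9])[O-:6]` brings the three-atom chain C9, N5, O6. C9 is a terminal methylene carbon with two hydrogens and a double bond to N5. N5 carries the formal positive charge and has three neighbours: C9, O6 and a cyclopropyl ring joined through one of its carbons. O6 carries the formal negative charge and has N5 as its one neighbour. The cyclopropyl ring holds three carbons, and none of its bonds stands among those that change.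

The alkene `C1[CH:3]=[CH:1]1` is a ring of three carbons: C3, C1 and one unlabelled methylene carbon. C3 and C1 share the double bond, each bears one hydrogen, and neither carries a substituent. The labels pair the ends of the two molecules: C9 goes to C3, and O6 goes to C1.

The product `C1CC1[N:5]1[CH2:9][C@H:3]2C[C@H:1]2[O:6]1` has a new five-membered ring of N5, C9, C3, C1 and O6, which shares the C3-C1 bond with the three-membered ring. N5 and O6 now carry no formal charge. C3 and C1 are drawn as stereocentres, each bearing one hydrogen, and the unlabelled methylene carbon still bridges them.

The geometries come from B3LYP-D3(BJ)/def2-SVP; the barriers, electronic energies in the gas phase, count from the complex of the two partners. The two molecules first bind to a complex that lies 5.0 kcal/mol below them at B3LYP-D3(BJ)/def2-SVP; from the separated molecules the saddle point stands at 1.1 kcal/mol: the barriers here count from the complex, where the climb starts. The depth of the complex is no sharp number here: in a double-zeta basis close partners borrow each other's basis functions, and that lowers both the complex and the transition state by a few kcal/mol against the separated molecules. This step's barrier is 6.1 kcal/mol at B3LYP-D3(BJ)/def2-SVP and 9.0 kcal/mol at ωB97M-V/def2-TZVP: it moves by +2.9 kcal/mol. Its class, 386 steps computed alike, has a median of +2.8 kcal/mol for that change, with eight of ten from +1.4 kcal/mol to +4.1 kcal/mol: this step lies inside that span. For a next step of this class computed alike: add the class's median to the barrier at B3LYP-D3(BJ)/def2-SVP and allow for 1.4 kcal/mol: in eight of ten or more of these steps the sum lay that near the barrier at ωB97M-V/def2-TZVP. This step's own sum, 8.9 kcal/mol, misses its barrier at ωB97M-V/def2-TZVP by 0.1 kcal/mol: within the allowance; without the median added the miss is 2.9 kcal/mol; this step is one of the 386 steps counted.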